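What sits on the reacting atoms? The change as drawn is `CC(C)/[CH:5]=[S+:6]/[O-:3].CS(=O)(=O)/[CH:4]=[CH:1]/C>>CC(C)[C@H:5]1[S:6][O:3][C@H:4](S(C)(=O)=O)[C@H:1]1C`. On the left, an isopropyl group sits on C5, and C5 is doubly bonded to S6, which carries O3. S6 bears a formal positive charge and O3 a formal negative one. In the other partner, a methylsulfonyl group stands on C4 and a methyl group on C1, with a double bond between these two carbons. As drawn, from left to right, this step is a 1,3-dipolar cycloaddition of a sulfine (a thiocarbonyl oxide) to an alkene.

What has to happen? Two bonds form, C5-C1 and O3-C4. C5-S6 drops to a single bond, and so does C1-C4. The product ring holds five atoms: C5, S6, O3, C4 and C1.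

What height should such a step have? The forecaster reasoned that the sulfonyl group should draw electron density from the alkene and lower its empty orbital. The forecaster judged that the methyl group on C1 would add slight resistance. The forecaster thought the sulfine should be a fairly reactive partner because its carbon-sulfur pi bond should be weak and its sulfur-oxygen polarization strong. And the energy of the whole step? The forecaster reasoned that a weak carbon-sulfur pi bond and a carbon-carbon pi bond would be exchanged for two strong sigma bonds. The forecaster expected a clearly downhill step.

A height needs a convention, and here what follows is electronic energy at ωB97M-V/def2-TZVP on geometries from B3LYP-D3(BJ)/def2-SVP in the gas phase wherever nothing else is named, with each barrier counted from the separated molecules. The calculation finds a barrier in electronic energy above the separated molecules at ωB97M-V/def2-TZVP//B3LYP-D3(BJ)/def2-SVP in the gas phase that comes to 17.9 kcal/mol. The blind forecast of 17.0 kcal/mol for the barrier in electronic energy above the separated molecules at ωB97M-V/def2-TZVP//B3LYP-D3(BJ)/def2-SVP in the gas phase was 0.9 kcal/mol too low, which counts as a hit.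

Counted from where, though? The same saddle point also carries a barrier in electronic energy above the complex of the two partners at ωB97M-V/def2-TZVP//B3LYP-D3(BJ)/def2-SVP in the gas phase that comes to 25.2 kcal/mol. How far apart do the two zeros lie? Counted from the complex of the two partners the barrier in electronic energy at B3LYP-D3(BJ)/def2-SVP in the gas phase is 13.9 kcal/mol higher than counted from the separated molecules. The depth of the complex is no sharp number here: in a double-zeta basis close partners borrow each other's basis functions, and that lowers both the complex and the transition state by a few kcal/mol against the separated molecules.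

Next, how much depends on the method while the geometries stay fixed? On the geometries optimised at B3LYP-D3(BJ)/def2-SVP, the saddle point's and those of the minima on both sides, the barrier in electronic energy above the separated molecules in the gas phase comes to 3.3 kcal/mol at B3LYP-D3(BJ)/def2-SVP, 15.6 kcal/mol at B3LYP-D3(BJ)/def2-TZVP, 3.1 kcal/mol at PBE0-D3(BJ)/def2-SVP, 21.3 kcal/mol at ωB97X-D/def2-TZVP and 17.9 kcal/mol at ωB97M-V/def2-TZVP. Does the basis alone move the barrier? Set against B3LYP-D3(BJ)/def2-SVP, B3LYP-D3(BJ)/def2-TZVP//B3LYP-D3(BJ)/def2-SVP raises the barrier, counted from the separated molecules, by 12.3 kcal/mol, both in electronic energy in the gas phase. Does the functional alone move it? Set against B3LYP-D3(BJ)/def2-SVP, PBE0-D3(BJ)/def2-SVP//B3LYP-D3(BJ)/def2-SVP moves the barrier, counted from the separated molecules, by 0.3 kcal/mol, which counts as about the same, both in electronic energy in the gas phase. And with both changed? Set against B3LYP-D3(BJ)/def2-SVP, ωB97X-D/def2-TZVP//B3LYP-D3(BJ)/def2-SVP raises the barrier, counted from the separated molecules, by 18.0 kcal/mol, both in electronic energy in the gas phase.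

Where does the step lead? The step has a reaction energy of -35.3 kcal/mol in electronic energy between the separate, relaxed molecules of the two sides at ωB97M-V/def2-TZVP//B3LYP-D3(BJ)/def2-SVP in the gas phase. The blind forecast of -28.0 kcal/mol for the reaction energy in electronic energy between the separate, relaxed molecules of the two sides at ωB97M-V/def2-TZVP//B3LYP-D3(BJ)/def2-SVP in the gas phase was 7.3 kcal/mol too high. The path has a reaction energy of -24.1 kcal/mol in electronic energy between the minima at the two ends of the path at ωB97M-V/def2-TZVP//B3LYP-D3(BJ)/def2-SVP in the gas phase. The path also shows a reaction energy of -31.1 kcal/mol in electronic energy between the minima at the two ends of the path at B3LYP-D3(BJ)/def2-SVP in the gas phase.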